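Here is the drawing: `c1ccc([S@:8]([CH2:6][CH:7]=[CH2:5])=[O:2])nc1>>c1ccc([S:8][O:2][CH2:5][CH:7]=[CH2:6])nc1`. On seeing these structures the forecaster thought of one concerted move of the allyl group from sulfur to oxygen.

Read the two sides atom by atom. On the left, S8 carries O2, the pyridine ring and the allyl chain, which is attached through C6. C6 is bonded to C7, and C7 is double-bonded to the end carbon C5. On the right, O2 sits between S8 and C5, the double bond lies between C7 and C6, and the pyridine ring is still on S8. So C5-O2 forms and C6-S8 breaks. In the drawing, C5-C7 drops to a single bond, C7-C6 rises to a double bond, and S8-O2 drops to a single bond.

As drawn, from left to right, this step is a [2,3]-sigmatropic rearrangement of an allylic sulfoxide or selenoxide (the Mislow-Evans type).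

The forecaster reasoned that O2 would attack C5 while C6-S8 would break and the double bond would move over to C7-C6. The forecaster pictured S8, O2, C5, C7 and C6 as one ring of five atoms at the transition state. The forecaster reasoned that no charges would need to be separated. The barrier should then be set mostly by the stretching of the carbon-sulfur bond and by the cost of the ring. The growing carbon-oxygen bond should pay part of that back. The forecaster reasoned that the pyridine ring should help sulfur let go of the allyl fragment but should also make the oxygen less eager to attack, and that the two effects should largely cancel. The forecaster judged that moves of this sort should run at moderate temperature, and it inferred a barrier from that.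

For the geometry, the forecaster expected the forming C5-O2 to be noticeably shorter than the breaking C6-S8 at the transition state, since a carbon-sulfur bond should be longer to begin with. The forecaster reasoned that the product would be the less stable side and that this should move the saddle somewhat past the midpoint. The forecaster concluded that the ring of five atoms should keep the two partial bonds at comparable progress, and that the transition state should be central.

Now the calculation, beginning with the new bond. The optimised structure shows C5-O2 at 2.11 Å at the transition state, and the path runs on to C5-O2 at 1.44 Å at the product end of the path. The blind forecast of 2.05 Å for C5-O2 at the transition state is 0.06 Å shorter than the calculated value and counts as a hit.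

The other partial bond runs from C6-S8 at 1.89 Å at the reactant end of the path to C6-S8 at 2.48 Å at the transition state. The forecast of 2.40 Å for C6-S8 is 0.08 Å shorter than the calculated value and counts as a hit.

Next comes the height of the climb. What follows is electronic energy at ωB97M-V/def2-TZVP on geometries from B3LYP-D3(BJ)/def2-SVP in the gas phase wherever nothing else is named, with each barrier counted from the reactant at its lowest located minimum. Across the whole step the calculation has a reaction energy in electronic energy between the separate, relaxed molecules of the two sides at ωB97M-V/def2-TZVP//B3LYP-D3(BJ)/def2-SVP in the gas phase that comes to 0.8 kcal/mol. For the surroundings, going from the gas phase to a conductor-like polarizable continuum model of acetonitrile at B3LYP-D3(BJ)/def2-SVP, in electronic energy, raises the barrier, counted from the reactant at its lowest located minimum, by 2.1 kcal/mol. Going from the gas phase to the SMD (solvation model based on density) continuum model of toluene at B3LYP-D3(BJ)/def2-SVP, in electronic energy, moves the barrier, counted from the reactant at its lowest located minimum, by 0.6 kcal/mol, which counts as about the same. Across the methods, the barrier in electronic energy above the reactant at its lowest located minimum in the gas phase, always with the saddle point and the minima on both sides as optimised at B3LYP-D3(BJ)/def2-SVP, comes to 12.1 kcal/mol at B3LYP-D3(BJ)/def2-SVP, 14.2 kcal/mol at B3LYP/6-31G(d), 18.1 kcal/mol at B3LYP-D3(BJ)/def2-TZVP, 19.5 kcal/mol at M06-2X/6-311+G(d,p) and 24.8 kcal/mol at ωB97M-V/def2-TZVP. The blind forecast of 22.0 kcal/mol for the barrier in electronic energy above the reactant at its lowest located minimum at ωB97M-V/def2-TZVP//B3LYP-D3(BJ)/def2-SVP in the gas phase lies 2.8 kcal/mol under the calculated value.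

How far have the bonds come at the saddle point? By bond order is meant the Wiberg bond order in the IAO basis, by charge the IAO charge, at B3LYP-D3(BJ)/def2-SVP. The two bonds that are being made and broken show a bond order of 0.34 for C5-O2 at the transition state and a bond order of 0.33 for C6-S8. The allyl chain carries a bond order of 1.47 for C7-C6 and a bond order of 1.48 for C5-C7. The link between sulfur and oxygen has a bond order of 1.16 for S8-O2.

The charges on those two atoms give a second view. The reactant has S8 with a charge of 1.03 e at the reactant end of the path and O2 with a charge of -0.86 e. The saddle point has S8 with a charge of 0.70 e at the transition state and O2 with a charge of -0.70 e.

Back to the two main bonds. The path has a single stage, and along the path C6-S8 changes before C5-O2. C5-O2 stands at 35% of its change in bond order at the transition state, and C6-S8 stands at 59% of its change in bond order. The two bonds are further apart in progress than the forecaster expected. The pair comes with a synchronicity of 0.74 at the transition state. On average the two forming and breaking bonds stand at 47% of their change in bond order at the transition state. The blind forecast that the transition state would be central holds: this is a central transition state.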